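`CCOC(=O)[C@H:7]([CH:1]=[CH2:2])[N+:9](C)(C)[O-:4]`

C2-O4 is the bond to be made and C7-N9 the bond to be broken in `CCOC(=O)[C@H:7]([CH:1]=[CH2:2])[N+:9](C)(C)[O-:4]>>CCOC(=O)/[CH:7]=[CH:1]\[CH2:2][O:4][N:9](C)C`. The step drawn here, read from left to right, is a [2,3]-Meisenheimer rearrangement of an allylic amine oxide. The reactant carries separated formal charges: N9 bears a formal positive charge and O4, bonded to N9 alone, a formal negative charge. Beside O4, N9 holds two methyl groups and C7. C7 is a stereocentre with four different substituents: a hydrogen, the ethyl ester group, N9 and a vinyl group made up of C1 and the methylene end C2. Between the two drawn structures, C1-C7 rises to a double bond and C2-C1 drops to a single bond. The product is a neutral hydroxylamine ether, in which O4 links C2 to N9 and N9 has no formal charge. C7 now bears a hydrogen and the ester group and is no stereocentre. As drawn, the ester group and C2 stand on the same side of the new double bond, which makes the alkene Z. The structures are the gas-phase ones throughout, and a solvent model is laid on them in single-point calculations; all barriers rest on electronic energies from B3LYP-D3(BJ)/def2-SVP; each barrier stands above the reactant at its lowest located minimum. In the gas phase this step's barrier is 6.7 kcal/mol; in a conductor-like polarizable continuum model of acetonitrile it is 8.9 kcal/mol; the shift with the change of medium is +2.2 kcal/mol. Looking at all 91 counted steps of this class, eight of ten shifts lie from +2.1 kcal/mol to +5.6 kcal/mol, around a median of +4.3 kcal/mol; this step, itself counted, lies within that span. When a further step of the class is taken up, the estimate of the barrier in the conductor-like model of acetonitrile is the value in the gas phase plus 4.3 kcal/mol; the margin that goes with the estimate is 2.2 kcal/mol, the farthest that the span runs from its median; the margin speaks of the shift alone and leaves open whether the continuum model is right; the margin of this class is larger than half of its median shift (2.2 kcal/mol against 4.3 kcal/mol): in eight of ten counted steps the barrier shifts the same way, by +2.1 kcal/mol at one end and +5.6 kcal/mol at the other, so the class gives the direction and not the size. This step's barrier by the rule is 6.7 kcal/mol plus 4.3 kcal/mol, which is 11.0 kcal/mol; the barrier computed in the conductor-like model of acetonitrile is 8.9 kcal/mol, and that leaves 2.1 kcal/mol, inside the margin; had nothing been added, 2.2 kcal/mol would lie between the two. B3LYP-D3(BJ)/def2-SVP puts this step's gas-phase barrier too low: on the same geometries ωB97M-V/def2-TZVP gives 15.0 kcal/mol.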